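The question is in which orientation `C[N-:1][N+:7]#[C:5]C(F)(F)F` adds to `[CH2:3]=[CH:4]NC(C)=O`, and what barrier each orientation has.

Start with the drawn structures. In the first molecule a methyl group sits on N1, which carries the formal negative charge; the central N7 carries the formal positive charge and is triply bonded to C5; and C5 bears the trifluoromethyl group. In the second molecule C4 carries the nitrogen of the acetamido group, whereas C3 is the bare methylene end of the double bond.

Either end of the three-atom chain can reach either end of the double bond, and this gives a fork. On the path named substituted carbon at carbon, C5-C4 and N1-C3 form: `C[N-:1][N+:7]#[C:5]C(F)(F)F.CC(=O)N[CH:4]=[CH2:3]>>CC(=O)N[C@@H:4]1[C:5](C(F)(F)F)=[N:7][N:1](C)[CH2:3]1`. Its ring product is `CC(=O)N[C@H:4]1[CH2:3][N:1](C)[N:7]=[C:5]1C(F)(F)F`. On the path named substituted carbon at nitrogen, C5-C3 and N1-C4 form: `C[N-:1][N+:7]#[C:5]C(F)(F)F.CC(=O)N[CH:4]=[CH2:3]>>CC(=O)N[C@@H:4]1[N:1](C)[N:7]=[C:5](C(F)(F)F)[CH2:3]1`. Its ring product is `CC(=O)N[C@H:4]1[CH2:3][C:5](C(F)(F)F)=[N:7][N:1]1C`. The names tell which atom C4, the substituted carbon of the double bond, ends up joined to. In both cases two new bonds form, the carbon-carbon double bond drops to a single bond, the C5-N7 triple bond drops to a double bond, and a five-membered ring closes.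

The forecaster reasoned that the trifluoromethyl group would concentrate the empty frontier orbital of the chain on C5. It reasoned that N1 would be the more nucleophilic end. The forecaster thought that the acetamido nitrogen would feed electron density into the double bond. It expected the larger lobe of the occupied frontier orbital to sit on C3. The forecaster argued that C4 would tolerate developing positive character best. The forecaster reasoned that C5 would reach for C3 and that N1 would close onto C4. It reasoned that the acetamido nitrogen would stabilise the positive character at C4, and that the other path would leave it on C3 with no donor to help. The forecaster expected that the substituted carbon at nitrogen path would have the lower barrier, and it guessed a figure for the gap between the two.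

Energies are given in electronic energy at ωB97M-V/def2-TZVP//B3LYP-D3(BJ)/def2-SVP in the gas phase, unless something else is named, and a barrier is counted from the separated molecules. First the order of the two barriers. The blind forecast that the substituted carbon at nitrogen path would have the lower barrier holds: the barrier in electronic energy above the separated molecules at ωB97M-V/def2-TZVP//B3LYP-D3(BJ)/def2-SVP in the gas phase on the substituted carbon at carbon path, 8.4 kcal/mol, is higher than that on the substituted carbon at nitrogen path, 4.3 kcal/mol. The blind forecast of 4.0 kcal/mol for the gap by which the substituted carbon at nitrogen path would lie below the other, both barriers taken in electronic energy above the separated molecules at ωB97M-V/def2-TZVP//B3LYP-D3(BJ)/def2-SVP in the gas phase, came out 0.1 kcal/mol too small, which counts as a hit.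

Now to the transition states, where the reacting atoms form a ring of five atoms on both paths. The two new bonds are the distances to look at. One optimised structure has C5-C4 at 2.36 Å and N1-C3 at 2.32 Å at the transition state of the substituted carbon at carbon path. Its rival has C5-C3 at 2.30 Å and N1-C4 at 2.61 Å at the transition state of the substituted carbon at nitrogen path.

How far each bond has changed is the next thing to ask, and the bond orders are of Wiberg's kind, in the IAO basis, at B3LYP-D3(BJ)/def2-SVP. Bond by bond, C5-C4 stands at 25% of its change in bond order at the transition state of the substituted carbon at carbon path, and N1-C3 stands at 26% of its change in bond order. At the transition state of the substituted carbon at carbon path, N1-C3 and C5-C4 are about equally far along. The rival structure has its own figures: C5-C3 stands at 24% of its change in bond order at the transition state of the substituted carbon at nitrogen path, and N1-C4 stands at 14% of its change in bond order. Along the reaction coordinate, the transition state is early in both paths.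

Now the two paths side by side. The substituted carbon at nitrogen path is favoured over the substituted carbon at carbon path, of the paths computed. In numbers, the barrier in electronic energy above the separated molecules at ωB97M-V/def2-TZVP//B3LYP-D3(BJ)/def2-SVP in the gas phase of the substituted carbon at carbon path lies 4.1 kcal/mol above that of the substituted carbon at nitrogen path. Each path ends in its ring product, and the reaction energy in electronic energy between the separate, relaxed molecules of the two sides at ωB97M-V/def2-TZVP//B3LYP-D3(BJ)/def2-SVP in the gas phase on the substituted carbon at carbon path, -70.2 kcal/mol, is higher than that on the substituted carbon at nitrogen path, -74.6 kcal/mol. One further comparison of the barriers remains: the barrier in electronic energy above the separated molecules at B3LYP-D3(BJ)/def2-SVP in the gas phase on the substituted carbon at carbon path, 3.0 kcal/mol, is higher than that on the substituted carbon at nitrogen path, -1.0 kcal/mol.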